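`Clc1ccc([N:4]=[N+:2]=[N-:1])cc1.OC[C:8]#[CH:7]`

Notes on the azide and the alkyne, read off the drawing. N4 is the azide nitrogen that carries the chlorophenyl ring, N2 is the middle nitrogen with the formal plus charge, and N1 is the terminal nitrogen with the formal minus charge. On the alkyne, C8 carries the hydroxymethyl group and C7 is the terminal carbon with its one hydrogen. The chlorine stands para on the aryl ring, and the hydroxyl oxygen is one carbon away from C8; no bond to either of them changes in the drawing. The whole step as drawn: `Clc1ccc([N:4]=[N+:2]=[N-:1])cc1.OC[C:8]#[CH:7]>>OC[c:8]1[n:4](-c2ccc(Cl)cc2)[n:2][n:1][cH:7]1`. The step drawn here, read from left to right, is a 1,3-dipolar cycloaddition of an azide to an alkyne.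

Comparing the two sides, N4-C8 forms and N1-C7 forms, so two new bonds appear and nothing is drawn as breaking. The aryl ring ends up on N4, and N4 is bonded to C8, the carbon with the hydroxymethyl group. C7 keeps its hydrogen and ends up bonded to N1. The new ring in the drawn product has five atoms. N2-N1 and C8-C7 are bonds of that ring as well. The formal charges of the azide are gone from the drawn product.

Next, the path and its energies. The level is B3LYP-D3(BJ)/def2-SVP in the gas phase, the energies are given in electronic energy and a barrier is counted from the complex of the two partners, unless something else is named. For the bonds, by bond order is meant the Wiberg bond order in the IAO basis. The pairs to watch are N4 with C8, and N1 with C7. In the calculation, 3% of the way along the stretch of the path in which the bonds change, the electronic energy at B3LYP-D3(BJ)/def2-SVP in the gas phase lies 14.2 kcal/mol above the complex of the two partners; N4-C8 measures 2.49 Å (bond order 0.07), N1-C7 measures 2.46 Å (0.08).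

Where on this stretch does the transition state lie? The transition state lies at 30% of the stretch of the path in which the bonds change. How high does it stand? The calculation finds a barrier that comes to 20.5 kcal/mol above the complex of the two partners, in electronic energy at B3LYP-D3(BJ)/def2-SVP in the gas phase. Beside it stands a barrier that comes to 24.5 kcal/mol above the complex of the two partners, in electronic energy at ωB97M-V/def2-TZVP//B3LYP-D3(BJ)/def2-SVP in the gas phase. How far have the two forming bonds come at the transition state? The two forming bonds have made 22% of their change in bond order at the transition state, on average: by that measure (under 40% early, over 60% late) it is early; where it lies on the way, in per cent of the stretch, is another measure. As for the shape of the profile, the path runs in one stage.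

Back to the same two bonds, N4-C8 and N1-C7, now toward the close of the stretch. 99% of the way along the stretch of the path in which the bonds change, the electronic energy at B3LYP-D3(BJ)/def2-SVP in the gas phase lies 51.6 kcal/mol below the complex of the two partners; N4-C8 measures 1.48 Å (bond order 1.13), N1-C7 measures 1.38 Å (1.29). Careful here: the point at 99% of that stretch is not the path's end: its energy stands 12.4 kcal/mol above the minimum at the product end of the path. For the step as a whole, the calculation has a -64.0 kcal/mol reaction energy between the minima at the two ends of the path, in electronic energy at B3LYP-D3(BJ)/def2-SVP in the gas phase.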